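The dimethoxyboryl member: `CC[C:3]#[N+:2][O-:1].COB(OC)[C:6]#[CH:4]>>CC[c:3]1[n:2][o:1][c:6](B(OC)OC)[cH:4]1`. The methyl member: `CC[C:3]#[N+:2][O-:1].C[C:6]#[CH:4]>>CC[c:3]1[n:2][o:1][c:6](C)[cH:4]1`.

The two reactions shown share their class: either one, taken from left to right as drawn, is a 1,3-dipolar cycloaddition of a nitrile oxide to an alkyne.

Single change between the two: the group on C6, dimethoxyboryl in the dimethoxyboryl member, methyl in the methyl member. Left-hand side of each: two separate molecules. One is the same in both members: an ethyl group on C3, C3 triple-bonded to N2, N2 bonded to O1, with a formal plus on N2 and a formal minus on O1. The other is a terminal alkyne: C4 carries its hydrogen, C6 carries the varied group, and C4-C6 is the triple bond. Right-hand side of each: one molecule with a ring of five atoms, running O1, N2, C3, C4, C6. New on the right: C3-C4 and O1-C6, two bonds joining the two molecules. Gone on the right: the triple bonds between C3 and N2 and between C4 and C6, both atom pairs now being ring bonds, and the formal charges on N2 and O1. Place of the group: boron is attached directly to C6 in the dimethoxyboryl member, the methyl carbon in the methyl member. On the left that is an alkyne carbon of the C4-C6 triple bond; on the right it is the ring carbon bearing the new O1-C6 bond.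

The same structures, those optimised at B3LYP-D3(BJ)/def2-SVP, are used at both levels; one definition serves both members: right-hand side less left-hand side, taken between the separate, relaxed molecules of the two sides; neither the kind of energy nor the medium changes: each number is an electronic reaction energy in the gas phase; a difference of 1.0 kcal/mol or less is too close to call; above that, the lower reaction energy is the more negative or less positive one.

Taken at B3LYP-D3(BJ)/def2-SVP, the reaction energy is -78.4 kcal/mol in the dimethoxyboryl member's case and -81.6 kcal/mol in the methyl member's; the difference comes to 3.2 kcal/mol, and the lower value belongs to the methyl member.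

The dimethoxyboryl member's reaction energy at B3LYP-D3(BJ)/def2-TZVP amounts to -71.7 kcal/mol, the methyl member's to -76.2 kcal/mol; the difference comes to 4.5 kcal/mol, and the lower value belongs to the methyl member.

On paper, the methyl member's reaction forwards and the dimethoxyboryl member's backwards add up to an exchange, whose energy is the methyl member's reaction energy less the dimethoxyboryl member's.

The shifts from B3LYP-D3(BJ)/def2-SVP to B3LYP-D3(BJ)/def2-TZVP are +6.7 kcal/mol (the dimethoxyboryl member) and +5.4 kcal/mol (the methyl member); that takes the difference from -3.2 kcal/mol to -4.5 kcal/mol: a change of 1.3 kcal/mol.

Within the class (245 counted pairs from 172 reactions), one reaction energy shifts by 6.1 kcal/mol and a pair's difference by 0.4 kcal/mol (median sizes); in eight pairs out of ten the difference changes by 0.9 kcal/mol at most; of 156 pairs with a lower member at B3LYP-D3(BJ)/def2-SVP, that member is still the lower at B3LYP-D3(BJ)/def2-TZVP in 144, the other one in none, and the call is too close in 12; the pairs counted for the class include this pair.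

If a further pair from the class is to be judged, the difference at B3LYP-D3(BJ)/def2-SVP is kept as the estimate at B3LYP-D3(BJ)/def2-TZVP, with 0.9 kcal/mol either way covering eight cases out of ten; the ranking is kept in 144 of 156 ranked pairs; one reaction energy alone shifts by 6.1 kcal/mol in the median, at least double the 0.4 kcal/mol of a difference; the 0.9 kcal/mol reflects how the differences scatter, not how accurate either level is.

This pair's own difference changes by 1.3 kcal/mol between the two settings, outside the rule's 0.9 kcal/mol; the methyl member stays the lower member, at B3LYP-D3(BJ)/def2-SVP and at B3LYP-D3(BJ)/def2-TZVP.

How often such an estimate holds was counted on some computed cases of the class; for further cases it may hold less often.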